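`N[CH:4]([CH:7]=O)[C:9](O)=[O:1]`

A: Start with the ring in which the bonds change. At the saddle point the reacting atoms O1, C9, C4 and C7 form a ring of four atoms.

B: Show me the reactant, so that I can place those labels.

A: It is `N[CH:4]([CH:7]=O)[C:9](O)=[O:1]`. C4 carries the amino group, the formyl carbon C7 and the carboxyl carbon C9. O1 is the doubly bonded oxygen of the acid group.

B: Then the formyl group moves from carbon to oxygen?

A: Yes. C7-O1 forms and C4-C7 breaks. C4-C9 rises to a double bond, and C9-O1 drops to a single bond. The product is `N/[CH:4]=[C:9](\O)[O:1][CH:7]=O`, with the formyl group now on O1 and the hydroxyl group still on C9.

B: All four changes lie on the edges of that ring, then. Now the energies. Where do the geometries come from, and from which point do you count?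

A: For everything below, the level is B3LYP-D3(BJ)/def2-SVP in the gas phase and the energies are given in electronic energy, unless something else is named; a barrier is counted from the minimum at the reactant end of the path. The saddle point and the minima on both sides of it were optimised there, and each further level is a single point on those structures.

B: How high is the climb at the geometry's own level?

A: The calculation gives a 46.9 kcal/mol barrier in electronic energy above the minimum at the reactant end of the path at B3LYP-D3(BJ)/def2-SVP in the gas phase.

B: And the energy change across the step?

A: There the calculation gives a 15.0 kcal/mol reaction energy in electronic energy between the minima at the two ends of the path at B3LYP-D3(BJ)/def2-SVP in the gas phase.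

B: Take the level with the nearest name next. What does the barrier come to?

A: The calculation gives a 46.6 kcal/mol barrier in electronic energy above the minimum at the reactant end of the path at B3LYP/def2-SVP//B3LYP-D3(BJ)/def2-SVP in the gas phase.

B: How does that stand against your starting value?

A: As the calculation has it, in electronic energy in the gas phase, the change from B3LYP-D3(BJ)/def2-SVP to B3LYP/def2-SVP//B3LYP-D3(BJ)/def2-SVP moves the barrier, counted from the minimum at the reactant end of the path, by 0.3 kcal/mol, which counts as about the same.

B: Reaction energy at that level?

A: It comes out as a 14.1 kcal/mol reaction energy in electronic energy between the minima at the two ends of the path at B3LYP/def2-SVP//B3LYP-D3(BJ)/def2-SVP in the gas phase.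

B: Now the remaining level. Barrier again, please.

A: The single points yield a 48.9 kcal/mol barrier in electronic energy above the minimum at the reactant end of the path at M06-2X/def2-TZVP//B3LYP-D3(BJ)/def2-SVP in the gas phase.

B: And the energy between the two ends of the path?

A: For that the calculation gives a 13.1 kcal/mol reaction energy in electronic energy between the minima at the two ends of the path at M06-2X/def2-TZVP//B3LYP-D3(BJ)/def2-SVP in the gas phase.

B: Which way does the barrier move this time, and by how much?

A: According to the calculation, in electronic energy in the gas phase, the change from B3LYP-D3(BJ)/def2-SVP to M06-2X/def2-TZVP//B3LYP-D3(BJ)/def2-SVP raises the barrier, counted from the minimum at the reactant end of the path, by 2.0 kcal/mol.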